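The question is how high the barrier of the step `c1cc(ccc1-[c:1]1[n:5][n:9][c:3]([n:2][n:7]1)C)C(N[C@@H](CCSC)C(=O)NO)=O.C1C[C@H]2C[C@@H]1[CH:10]=[CH:6]2>>N([C@H](C(NO)=O)CCSC)C(=O)c1ccc([C@@:1]23[N:7]=[N:2][C@@:3](C)([C@H:10]4[C@H]5C[C@@H]([C@H:6]42)CC5)[N:9]=[N:5]3)cc1` is and how long the forming bonds C1-C6 and C3-C10 are at the transition state.

The forecaster thought that the electron-poor ring of the substrate would act as the diene through C1 and C3, with the alkene of the norbornene as the dienophile through C6 and C10. The forecaster expected the fairly electron-rich alkene to interact well with the low-lying empty orbital of the tetrazine. It reasoned that this pairing should have an early, reactant-like transition state with long forming bonds.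

The forecaster then looked at the two ring carbons. The forecaster mistakenly reasoned that C1 should be the more electrophilic carbon because of its para-amido aryl group, which should be mildly withdrawing and able to delocalise developing charge, but such a group makes the far end of a diene, here C3, the more electrophilic one. In line with that mistake, the forecaster argued that C3 should be less electrophilic because of its donating methyl group. The forecaster assumed that the near symmetry of the alkene would leave the tetrazine side as the only source of a difference. The forecaster inferred that C1-C6 should be the shorter forming bond at the transition state and that C3-C10 should be the longer one.

For the barrier, the forecaster reasoned that an electronic energy would leave out the large entropic penalty of association. It argued that dispersion attraction between the partners should lower the value considerably. The forecaster judged that distorting the tetrazine would be the main cost and that strong orbital interaction would offset it. The forecaster concluded that a methyl and aryl tetrazine should be only moderately activated.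

In kind, the step is a cycloaddition of an alkene to a tetrazine, as far as the bicycle that still holds nitrogen. The substrate holds a six-membered ring with four nitrogen atoms and two carbon atoms. C1 bears the aryl group and C3 bears the methyl group. C1-C6 and C3-C10 form. C6-C10 becomes a single bond. C1-N7, C1-N5, N2-C3 and C3-N9 each drop to a single bond, and N7-N2 and N9-N5 each rise to a double bond.

OrbMol v2 (a neural network potential) produced the energies and geometries. The potential stands in for ωB97M-V/def2-TZVPD. A small network taught on related steps at the potential's target DFT level corrected geometries and energies alike. Here the measure is gas-phase electronic energy, from the separate molecules. The step as drawn has a reaction energy that comes to -29.4 kcal/mol, between the separate, relaxed molecules of both sides. The calculation finds an 8.0 kcal/mol barrier for this step. The blind forecast of 8.0 kcal/mol for the barrier turned out right to the printed digit. One starting conformer underlies the barrier.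

Now the geometry of the saddle point. GFN2-xTB supplied charges and Wiberg bond orders. On the norbornene side the computed structure has a bond order of 1.52 for C6-C10 in the transition structure. In the ring of the substrate, the bonds to C1 show a bond order of 1.26 for C1-N7 and a bond order of 1.22 for C1-N5. The bonds to C3 show a bond order of 1.25 for N2-C3 and a bond order of 1.22 for C3-N9. The nitrogen-nitrogen bonds show a bond order of 1.51 for N7-N2 and a bond order of 1.56 for N9-N5. The forming bonds carry a bond order of 0.26 for C1-C6 and a bond order of 0.30 for C3-C10.

In the product the new bonds measure C1-C6 at 1.56 Å at the product end of the path and C3-C10 at 1.55 Å at the product end. The saddle point itself has C1-C6 measuring 2.21 Å at the saddle point. The guess of 2.21 Å for C1-C6 turned out right to the printed digit. The other forming bond shows C3-C10 at 2.14 Å at the transition state. The guess of 2.29 Å for C3-C10 ended up 0.15 Å too long. The guess that C1-C6 would be the shorter forming bond did not hold.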